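A: Start with what is drawn. In `C=C(C)[CH:3](O)[C-:7]=[NH2+:2]` the carbon C3 carries a hydroxyl group, an isopropenyl group and the hydrogen H3. Its neighbour C7 bears a formal negative charge and is drawn with a double bond to N2, which carries two hydrogens and a formal positive charge.

B: And the product?

A: `C=C(C)/[C:3](O)=[CH:7]/[NH2:2]`. The former H3 now sits on C7. Both formal charges are gone, and N2 is a plain amino group.

B: Then name the bonds that change.

A: C3-H3 breaks and C7-H3 forms. N2-C7 drops to a single bond. C3-C7 rises to a double bond. The hydrogen moves from one carbon to the adjacent one.

B: Which atoms take part at the saddle point?

A: C3, C7 and H3. At the saddle point these reacting atoms form a ring of three atoms.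

B: Where do the geometries come from?

A: The saddle point and the minima on both sides were optimised at B3LYP-D3(BJ)/def2-SVP. Every other level is a single point on those structures.

B: Then my questions are these. How high is the barrier at the geometry's own level? What do the other two levels make of it? How does the reaction energy come out at each? And how far does the barrier move once the dispersion term is left away?

A: A convention before any number: energies are given in electronic energy at B3LYP-D3(BJ)/def2-SVP in the gas phase, unless something else is named, and a barrier is counted from the minimum at the reactant end of the path.

B: Fine. The barriers, then.

A: The calculation gives them side by side: with the saddle point and the minima on both sides kept as optimised at B3LYP-D3(BJ)/def2-SVP, the barrier in electronic energy above the minimum at the reactant end of the path in the gas phase comes to 20.9 kcal/mol at B3LYP/def2-SVP, 22.2 kcal/mol at M06-2X/def2-TZVP and 21.2 kcal/mol at B3LYP-D3(BJ)/def2-SVP.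

B: Now the reaction energies, in the same order of levels.

A: For the functional taken alone, the calculation gives a reaction energy of -38.1 kcal/mol in electronic energy between the minima at the two ends of the path at B3LYP/def2-SVP//B3LYP-D3(BJ)/def2-SVP in the gas phase.

B: And the other functional?

A: There the calculation gives a reaction energy of -36.0 kcal/mol in electronic energy between the minima at the two ends of the path at M06-2X/def2-TZVP//B3LYP-D3(BJ)/def2-SVP in the gas phase.

B: And the last of the three?

A: The calculation gives a reaction energy of -38.0 kcal/mol in electronic energy between the minima at the two ends of the path at B3LYP-D3(BJ)/def2-SVP in the gas phase.

B: How far does the barrier move?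

A: According to the calculation, going from B3LYP-D3(BJ)/def2-SVP to B3LYP/def2-SVP//B3LYP-D3(BJ)/def2-SVP, in electronic energy in the gas phase, moves the barrier, counted from the minimum at the reactant end of the path, by 0.4 kcal/mol, which counts as about the same.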